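`C/[N:1]=[C:9](C(F)F)/[CH:8]=[CH:6]\[O:3][SiH:4](C)C`

Which groups sit on the reacting atoms as drawn? N1 carries a methyl group, C9 a difluoromethyl group, and Si4 one hydrogen and two methyl groups; C8 and C6 each carry one hydrogen. The step as drawn is `C/[N:1]=[C:9](C(F)F)/[CH:8]=[CH:6]\[O:3][SiH:4](C)C>>C[N:1](/[C:9](C(F)F)=[CH:8]\[CH:6]=[O:3])[SiH:4](C)C`.

The step drawn here, read from left to right, is a 1,5-shift of a silyl group from oxygen to nitrogen.

What is the reactant? It is an open chain of five atoms, N1, C9, C8, C6 and O3, with a silyl group on its oxygen end. N1-C9 is the double bond of an imine, with the methyl group on its nitrogen. C9-C8 is a single bond and C8-C6 a double bond. O3 is bonded to C6 and to Si4, and this end of the chain is a silyl enol ether. Neither molecule holds a ring, and neither bears a formal charge.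

How do N1 and Si4 stand to each other in the reactant? They share no bond, and the atoms between them along the chain are O3, C6, C8 and C9.

Which bonds form and break? One of each: N1-Si4 forms and O3-Si4 breaks. Si4 keeps its hydrogen and its two methyl groups.

Which bonds of the chain change their order? There are four. N1-C9 drops to a single bond, C9-C8 rises to a double bond, C8-C6 drops to a single bond, and C6-O3 rises to a double bond.

What is new in the product? N1 now bears three groups: the methyl group, the silyl group and C9. The difluoromethyl group stands on the new double bond at C9, and O3 is the oxygen of an aldehyde at C6.

B3LYP-D3(BJ)/def2-SVP, gas phase, for energies, geometries and harmonic frequencies alike; in this class one molecule passes through the saddle point, and both barriers count from the reactant at its lowest located minimum.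

Zero-point energy is what a molecule's vibrations keep at absolute zero; a barrier takes in its change from starting point to saddle point.

3.8 kcal/mol in electronic energy, 4.4 kcal/mol with zero-point energy: a correction of +0.6 kcal/mol.

Four in five of 46 counted reactions of the class show a correction from +0.3 kcal/mol to +0.9 kcal/mol, median +0.5 kcal/mol.

Adding 0.5 kcal/mol to the electronic barrier of each of these reactions gave the one with zero-point energy to within 0.4 kcal/mol in at least four cases in five: the margin to keep.

For this reaction the sum is 4.3 kcal/mol, the computed barrier 4.4 kcal/mol: a gap of 0.1 kcal/mol, inside the margin.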